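Read from the left, `N#CC[N:3]=[N+:5]=[N-:9].FC(F)(F)C[C:6]#[CH:8]>>N#CC[n:3]1[n:5][n:9][c:6](CC(F)(F)F)[cH:8]1` starts with the azide, a chain of three nitrogens, N3, N5 and N9, with N5 in the middle. N3 carries a methylene group, and that methylene bears the cyano group, so the cyano group stands one carbon away from N3. N9 carries no group at all. The second molecule has its triple bond between C6 and C8. C6 carries a methylene group with the trifluoromethyl group on it, so this group too stands one carbon away from a reacting atom. C8 carries a hydrogen.

The step drawn here, read from left to right, is a 1,3-dipolar cycloaddition of an azide to an alkyne.

Two new bonds form, N3-C8 and N9-C6. The drawing shows no bond that breaks. The product as drawn has a five-membered ring. Its atoms are N3, N5, N9, C6 and C8. Around that ring, the methylene group of the azide stands on N3 and the other methylene group stands on C6, with C8 and its hydrogen between them.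

From here on, energies are given in electronic energy at B3LYP-D3(BJ)/def2-SVP in the gas phase and a barrier is counted from the complex of the two partners, unless something else is named. For the bonds, bond orders are Wiberg bond orders in the IAO basis and charges are IAO charges.

Take N3 and C8, and N9 and C6, the two pairs of atoms that the new bonds join. How far apart do they stand, and what energy goes with that, near the start of the stretch in which the bonds change? Once 4% of the stretch of the path in which the bonds change lies behind, the electronic energy at B3LYP-D3(BJ)/def2-SVP in the gas phase has come to 14.3 kcal/mol above the complex of the two partners; N3-C8 measures 2.45 Å (bond order 0.08), N9-C6 measures 2.50 Å (0.08).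

The next thing to settle is the saddle point between the two ends of the path. Where does the transition state lie? 29% of the stretch of the path in which the bonds change lies before the transition state.

How high does it stand? The climb comes out as a 19.0 kcal/mol barrier at B3LYP-D3(BJ)/def2-SVP in the gas phase, in electronic energy, above the complex of the two partners. Beside it stands a 22.8 kcal/mol barrier at ωB97M-V/def2-TZVP//B3LYP-D3(BJ)/def2-SVP in the gas phase, in electronic energy, above the complex of the two partners. The path runs in one stage.

How far have the bond changes come at the transition state? Judged by how far the bond changes have come at the transition state, 21% on average (under 40% early, over 60% late), the transition state is early; the per cent of the stretch says where it lies on the way, which is another measure.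

Back to the pairs N3 and C8, N9 and C6, and on to the close of the stretch. What do the distances and bond orders come to there? Once 96% of the stretch of the path in which the bonds change lies behind, the electronic energy at B3LYP-D3(BJ)/def2-SVP in the gas phase has come to 48.0 kcal/mol below the complex of the two partners; N3-C8 measures 1.46 Å (bond order 1.16), N9-C6 measures 1.42 Å (1.23). The path goes on beyond the point at 96% of that stretch: the energy there is still 22.2 kcal/mol above the minimum at the product end of the path. The calculation gives a -70.2 kcal/mol reaction energy at B3LYP-D3(BJ)/def2-SVP in the gas phase, in electronic energy, between the minima at the two ends of the path.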